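In `C[B:6](C)[C@H:7]1[CH:4]=[CH:1][CH:3]=[C:5]1c1c(F)c(F)c(F)c(F)c1F>>C[B:6](C)[C@@H:4]1[CH:7]=[C:5](c2c(F)c(F)c(F)c(F)c2F)[CH:3]=[CH:1]1`, with its atoms labelled, B6-C4 forms and B6-C7 breaks. As drawn, from left to right, this step is a [1,5]-sigmatropic shift of a boryl group around a cyclopentadiene ring.

The reactant is a cyclopentadiene with five ring carbons, which run in the order C7, C4, C1, C3, C5, and C5 is joined back to C7. C7 is the one saturated ring carbon. It bears a hydrogen and the dimethylboryl group, whose boron, B6, has three bonds: two to methyl carbons and one to C7. The ring double bonds are C4-C1 and C3-C5. C4, C1 and C3 each carry one hydrogen. C5 carries the pentafluorophenyl ring and no hydrogen.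

C7 has two ring neighbours. One is C5, with the pentafluorophenyl ring, and the other is C4, with a hydrogen. The boron ends up on C4: B6-C7 breaks and B6-C4 forms. The ring double bonds have to change places as well. C4-C1 drops to a single bond, and C3-C5 drops to a single bond. C7-C5 rises to a double bond, and C1-C3 rises to a double bond. The ring bond between the old and the new boron-bearing carbons is single on both sides of the reaction, and the methyl groups and the pentafluorophenyl ring stay where they are.

In the product, C4 is the saturated ring carbon, with its hydrogen and the boron, and C7 is a doubly bonded ring carbon with one hydrogen. C5 stood right beside the boron-bearing carbon in the reactant, and now C7 lies between them.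

Gas phase, electronic energies, barriers from the reactant at its lowest located minimum; the geometries come from B3LYP-D3(BJ)/def2-SVP. 4.4 kcal/mol at M06-2X/def2-TZVP, 4.9 kcal/mol at ωB97M-V/def2-TZVP: this step's barrier moves by +0.5 kcal/mol between the two. The class's own record, 38 steps computed alike: a median move of +0.7 kcal/mol, eight of ten from 0.0 kcal/mol to +0.9 kcal/mol: this step lies inside that span. What to allow for on a next step of this class computed alike: 0.7 kcal/mol around the barrier at M06-2X/def2-TZVP with the class's median added, as in eight of ten or more of these steps. For this step the sum is 5.1 kcal/mol and the barrier at ωB97M-V/def2-TZVP 4.9 kcal/mol: 0.2 kcal/mol apart, within the allowance; without the median added the miss is 0.5 kcal/mol; this step is itself among the 38 steps counted.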